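What sits on the reacting atoms? The drawing settles that before any energy is needed: `C=C[C:9](C(=O)OC)=[N+:8]=[N-:6].c1coc([C:2]#[CH:4])c1>>C=C[C@@:9]1(C(=O)OC)[N:8]=[N:6][C:2](c2ccco2)=[CH:4]1`. On the left, C9 is the diazo carbon. It carries a vinyl group and the ester group, and it is bonded to N8, which is bonded to the end nitrogen N6. In the other molecule, C2 carries the furan ring and C4 carries one hydrogen, and the two carbons are joined by a triple bond.

The step drawn here, read from left to right, is a 1,3-dipolar cycloaddition of a diazo compound to an alkyne.

Which bonds have to be made? C9-C4 forms and N6-C2 forms. C9-N8 drops to a single bond, and C2-C4 drops to a double bond. In the product, C9, N8, N6, C2 and C4 make up a ring of five atoms, and C9 now holds the vinyl group and the ester group as ring substituents.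

A careful reader asks next where the structures come from. The saddle point and the minima on both sides were optimised at B3LYP-D3(BJ)/def2-SVP, and every other level here is a single point on those structures. At the saddle point, the reacting atoms form a ring of five atoms. Two things stay open. How high is the barrier at each level? And how far does each number stand from the one at the geometry's own level?

Unless something else is named, barriers are counted from the separated molecules and given in electronic energy, in the gas phase, at B3LYP-D3(BJ)/def2-SVP. The calculation assigns this step a 14.1 kcal/mol barrier above the separated molecules, in electronic energy at B3LYP-D3(BJ)/def2-SVP in the gas phase. What does a second level report? Its single point gives a 16.6 kcal/mol barrier above the separated molecules, in electronic energy at M06-2X/6-31G(d)//B3LYP-D3(BJ)/def2-SVP in the gas phase. And a third? Here the step carries an 18.1 kcal/mol barrier above the separated molecules, in electronic energy at M06-2X/6-311+G(d,p)//B3LYP-D3(BJ)/def2-SVP in the gas phase. One level remains to be checked, and it assigns a 20.3 kcal/mol barrier above the separated molecules, in electronic energy at M06-2X/def2-TZVP//B3LYP-D3(BJ)/def2-SVP in the gas phase.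

The barrier is one end of the question; what about the energy of the product side? The geometry's own level yields a reaction energy that comes to -41.1 kcal/mol between the separate, relaxed molecules of the two sides, in electronic energy at B3LYP-D3(BJ)/def2-SVP in the gas phase. The second level yields a reaction energy that comes to -46.9 kcal/mol between the separate, relaxed molecules of the two sides, in electronic energy at M06-2X/6-31G(d)//B3LYP-D3(BJ)/def2-SVP in the gas phase. From the third comes a reaction energy that comes to -42.1 kcal/mol between the separate, relaxed molecules of the two sides, in electronic energy at M06-2X/6-311+G(d,p)//B3LYP-D3(BJ)/def2-SVP in the gas phase. The fourth level yields a reaction energy that comes to -39.0 kcal/mol between the separate, relaxed molecules of the two sides, in electronic energy at M06-2X/def2-TZVP//B3LYP-D3(BJ)/def2-SVP in the gas phase.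

Now the barriers once more, each measured against the geometry's own level: how large is each gap, and in which direction? Going from B3LYP-D3(BJ)/def2-SVP to M06-2X/6-31G(d)//B3LYP-D3(BJ)/def2-SVP, in electronic energy in the gas phase, raises the barrier, counted from the separated molecules, by 2.5 kcal/mol. Next, going from B3LYP-D3(BJ)/def2-SVP to M06-2X/6-311+G(d,p)//B3LYP-D3(BJ)/def2-SVP, in electronic energy in the gas phase, raises the barrier, counted from the separated molecules, by 4.0 kcal/mol. Finally, going from B3LYP-D3(BJ)/def2-SVP to M06-2X/def2-TZVP//B3LYP-D3(BJ)/def2-SVP, in electronic energy in the gas phase, raises the barrier, counted from the separated molecules, by 6.2 kcal/mol.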